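Student: What happens when these two molecules meet, `O=C1CC[N+:7](=[CH2:2])[N-:4]1.CCO[C:1](C)=[CH2:8]>>CCO[C@:1]1(C)[N:4]2C(=O)CC[N:7]2[CH2:2][CH2:8]1`, and how high is the barrier?

Tutor: The forecaster thought that the alkene end C8 should be strongly nucleophilic. It reasoned that the ethoxy and methyl groups on C1 should push electron density there. The forecaster judged that the iminium carbon C2 should be the electrophilic end of the dipole. So the forecaster expected C8 to attack C2 as the main event. It pictured N4 approaching C1 only loosely. The forecaster expected C1 to pick up partial cationic character with help from the ethoxy oxygen. The forecaster concluded that the C2-C8 distance should be short at the transition state and that the N4-C1 distance should be long. It reasoned that an electron-rich alkene meeting what it mistakenly called a cationic dipole, in fact a neutral zwitterion, should have a low barrier. The forecaster inferred that the transition state should sit early on the path, since the new ring would still be far from formed.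

Now let us go through the structures and then the calculation, one question at a time. The step drawn here, read from left to right, is a 1,3-dipolar cycloaddition of an azomethine imine to an alkene. Partner A is `[CH2:2]=[N+:7]1CCC(=O)[N-:4]1`, which bears C2, N4 and N7, and partner B is `[CH2:8]=[C:1](C)OCC`, which bears C1 and C8. Partner A is a five-membered lactam ring. Its methylene carbon C2 sits on N7, and N4 stands next to the carbonyl carbon. Partner B carries the ethoxy and methyl groups on C1, and C8 is its methylene end. Two bonds form, C2-C8 and N4-C1. C2-N7 drops to a single bond, and C8-C1 drops to a single bond.

The geometry of the saddle point comes next, starting with the carbon end of the dipole. The optimised structure has a C2-C8 distance of 2.08 Å at the transition state. The forecast of 2.15 Å for C2-C8 was 0.07 Å too long, which counts as a hit. At the nitrogen end of the dipole there is an N4-C1 distance of 2.53 Å. The forecast of 2.60 Å for N4-C1 was 0.07 Å too long, which counts as a hit. For scale, the path finishes with a C2-C8 distance of 1.53 Å at the product end of the path and an N4-C1 distance of 1.47 Å.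

Distances are one measure of progress, and bond orders are another. The bond orders are of Wiberg's kind, in the IAO basis, at B3LYP-D3(BJ)/def2-SVP. The transition state carries a C2-C8 bond order of 0.46 at the transition state and an N4-C1 bond order of 0.16. The two drawn double bonds stand at a C2-N7 bond order of 1.35 and a C8-C1 bond order of 1.42. Put as progress, C2-C8 has covered 45% of the way to its product bond order, and N4-C1 has covered 17% of the way to its product bond order. The two forming bonds have made 31% of their change in bond order on average. The blind forecast that the transition state would be early holds: this is an early transition state.

Now we can turn to the energies. For these, the level is ωB97M-V/def2-TZVP//B3LYP-D3(BJ)/def2-SVP in the gas phase, the energies are given in electronic energy with zero-point energy and a barrier is counted from the separated molecules, unless something else is named. This step's numbers are for its exo transition state, which lies above the endo one. Endo and exo go by the alkene's methyl group here, and not by its ether group. Computed from end to end, the step comes to a reaction energy of -39.0 kcal/mol between the separate, relaxed molecules of the two sides, in electronic energy with zero-point energy at ωB97M-V/def2-TZVP//B3LYP-D3(BJ)/def2-SVP in the gas phase. The frontier orbitals of the two partners can pair up in two ways, and the gap from the HOMO of partner A to the LUMO of partner B at B3LYP-D3(BJ)/def2-SVP, 7.0 eV, is larger than the gap from the HOMO of partner B to the LUMO of partner A at B3LYP-D3(BJ)/def2-SVP, 4.3 eV. Distorting each partner to its saddle-point geometry has a price, and the electronic distortion energy of partner B at B3LYP-D3(BJ)/def2-SVP in the gas phase, 13.7 kcal/mol, is smaller than that of partner A, 16.1 kcal/mol. Set against that price stands an electronic interaction energy of -26.9 kcal/mol between the two distorted partners at the transition state at B3LYP-D3(BJ)/def2-SVP in the gas phase.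

That leaves your question about the height of the barrier. In the calculation, level after level on the same structures (the saddle point and the minima on both sides, from B3LYP-D3(BJ)/def2-SVP), the barrier in electronic energy with zero-point energy above the separated molecules in the gas phase reads 4.4 kcal/mol at B3LYP-D3(BJ)/def2-SVP, 14.7 kcal/mol at B3LYP/6-31G(d), 3.8 kcal/mol at PBE0-D3(BJ)/def2-SVP, 9.5 kcal/mol at ωB97X-D/6-311+G(d,p) and 11.4 kcal/mol at ωB97M-V/def2-TZVP. The blind forecast of 11.5 kcal/mol for the barrier in electronic energy with zero-point energy above the separated molecules at ωB97M-V/def2-TZVP//B3LYP-D3(BJ)/def2-SVP in the gas phase was 0.1 kcal/mol too high, which counts as a hit.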